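The groups on and next to the reacting atoms can be read straight off the drawing: `N#CC[N:9]=[N+:5]=[N-:1].OC[C:3]#[CH:8]>>N#CC[n:9]1[n:5][n:1][c:3](CO)[cH:8]1`. The step drawn here, read from left to right, is a 1,3-dipolar cycloaddition of an azide to an alkyne.

Take the azide `N#CC[N:9]=[N+:5]=[N-:1]` first. It is a straight chain of three nitrogens, N9, N5 and N1. N9 is the substituted end: it carries a methylene, and that methylene carries a cyano group. The cyano group therefore stands one carbon away from N9, and none of its bonds is on the list of changes. N5, in the middle, is drawn with a formal plus charge. N1, at the open end, is drawn with a formal minus charge and has no substituent.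

The partner `[CH:8]#[C:3]CO` has a carbon-carbon triple bond between C8 and C3. C8 is the terminal carbon and bears one hydrogen. C3 bears a hydroxymethyl group, which puts the hydroxyl oxygen one carbon away from the reacting atom.

Two bonds form in this step: N9-C8 joins the substituted nitrogen to the terminal alkyne carbon, and N1-C3 joins the open end of the azide to the substituted alkyne carbon. At the saddle point, N9, N5, N1, C3 and C8 form a ring of five atoms. N9-N5 and N5-N1, both drawn double in the azide, and the triple bond C8-C3 all become aromatic ring bonds in the product.

The product `N#CC[n:9]1[cH:8][c:3](CO)[n:1][n:5]1` has a new five-membered ring of three nitrogens and two carbons. N9 keeps the cyanomethyl group, C3 keeps the hydroxymethyl group, and C8, bearing its hydrogen, stands between them.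

Counted from the separated molecules: electronic energies, gas phase, geometries from B3LYP-D3(BJ)/def2-SVP throughout. The barrier of this step: 20.7 kcal/mol at M06-2X/def2-TZVP; 18.1 kcal/mol at ωB97M-V/def2-TZVP; the move, -2.6 kcal/mol. The class's own record, 125 steps computed alike: a median move of -2.7 kcal/mol, eight of ten from -3.2 kcal/mol to -2.3 kcal/mol: this step lies inside that span. Add the class's median to a barrier at M06-2X/def2-TZVP: in eight of ten or more of these steps the sum lay within 0.5 kcal/mol of the barrier at ωB97M-V/def2-TZVP; on a next step of the class allow for as much. For this step too the sum came within the allowance: 18.0 kcal/mol, 0.1 kcal/mol from its barrier at ωB97M-V/def2-TZVP.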